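Start with what sits at the reacting atoms in `C=CC[N+:5](=[CH2:2])[O-:3].O=C[CH:4]=[CH2:6]>>C=CC[N:5]1[CH2:2][C@@H:4](C=O)[CH2:6][O:3]1`: an allyl group on N5 and a formyl group on C4. As drawn, from left to right, this step is a 1,3-dipolar cycloaddition of a nitrone to an alkene.

The nitrone `C=CC[N+:5](=[CH2:2])[O-:3]` has a double bond from N5 to the methylene carbon C2 and a single bond from N5 to O3, with a formal plus charge on N5 and a formal minus charge on O3. The alkene `[CH2:6]=[CH:4]C=O` is acrolein: its double bond runs from C4, which also carries one hydrogen, to the methylene end C6. Two bonds form. C2-C4 joins the methylene carbon of the nitrone to the alkene carbon with the formyl group, and O3-C6 joins the nitrone oxygen to the methylene end of the alkene. C2-N5 drops to a single bond, and C4-C6 drops to a single bond. The product `C=CC[N:5]1[CH2:2][C@@H:4](C=O)[CH2:6][O:3]1` is a neutral molecule with a five-membered ring of N5, C2, C4, C6 and O3. C4 is a stereocentre in this ring.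

Every barrier is taken from the separated molecules; the barriers told here are electronic energies, all at B3LYP-D3(BJ)/def2-SVP; a solvent model enters by single points alone, on the geometries optimised in the gas phase. This step has a barrier of 3.1 kcal/mol in a conductor-like polarizable continuum model of acetonitrile and one of 2.3 kcal/mol in the SMD (solvation model based on density) continuum model of acetonitrile; the shift with the change of model is -0.8 kcal/mol. In the class as counted, 513 steps, the barrier shifts by a median of -0.6 kcal/mol, in eight of ten steps by -1.0 kcal/mol to -0.1 kcal/mol; this step belongs to those counted and lies within that span. With a further step of the class in view, take 0.6 kcal/mol off the value in the conductor-like model of acetonitrile, and the result estimates that step's barrier in the SMD model of acetonitrile, plus or minus 0.5 kcal/mol (so far does the span reach from its median); the margin speaks of the shift alone and leaves open whether either model is right; at 0.5 kcal/mol the margin is over half of the median's 0.6 kcal/mol: the rule says which way the barrier shifts rather than how far. Taking this step as the case, 3.1 kcal/mol less 0.6 kcal/mol is 2.5 kcal/mol; in the SMD model of acetonitrile the calculation finds 2.3 kcal/mol, so that 0.2 kcal/mol lies between the two, inside the margin; had nothing been taken off, 0.8 kcal/mol would lie between the two.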